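The question: how does the step `CCC(=O)[C:4]#[N+:8][N-:3]C.FC(F)(F)[N:2]=[CH2:7]>>CCC(=O)[C:4]1=[N:8][N:3](C)[CH2:7][N:2]1C(F)(F)F` run from its reactant end to its product end, and where on that path does the transition state lie?

The reacting atoms C4, N8, N3, C7 and N2 form a ring of five atoms at the transition state. As drawn, from left to right, this step is a 1,3-dipolar cycloaddition of a nitrile imine to an imine. In `CCC(=O)[C:4]#[N+:8][N-:3]C`, C4 carries the propanoyl group and is drawn with a triple bond to N8. N8 stands between C4 and N3 and bears the positive formal charge, while N3 bears the negative formal charge and a methyl group. In `FC(F)(F)[N:2]=[CH2:7]`, N2 carries the trifluoromethyl group and is drawn with a double bond to the methylene carbon C7.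

Two bonds form, C4-N2 and N3-C7. They link the two ends of the chain C4, N8, N3 to the two atoms of N2-C7: C4 goes to N2, and N3 goes to C7. C4-N8 drops to a double bond and N2-C7 drops to a single bond. The result is `CCC(=O)[C:4]1=[N:8][N:3](C)[CH2:7][N:2]1C(F)(F)F`, whose ring carries the propanoyl group on C4, the methyl group on N3 and the trifluoromethyl group on N2.

Energies and bond orders enter next. For all that comes, here the level is B3LYP-D3(BJ)/def2-SVP in the gas phase, energies are told in electronic energy and a barrier is measured from the complex of the two partners, save where something else is named. In addition, by bond order is meant the Wiberg bond order in the IAO basis.

The atom pairs to look at along the path are C4 with N2 and N3 with C7. The point at 3% of the stretch of the path in which the bonds change has an electronic energy at B3LYP-D3(BJ)/def2-SVP in the gas phase of 2.2 kcal/mol above the complex of the two partners, with 2.76 Å for C4-N2 (bond order 0.04), 2.48 Å for N3-C7 (0.11).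

Where does the transition state lie? The transition state comes at 39% of the stretch of the path in which the bonds change.

How high does it stand? The calculation gives a barrier of 5.3 kcal/mol at B3LYP-D3(BJ)/def2-SVP in the gas phase, in electronic energy, above the complex of the two partners. Beside it stands a barrier of 6.3 kcal/mol at ωB97M-V/def2-TZVP//B3LYP-D3(BJ)/def2-SVP in the gas phase, in electronic energy, above the complex of the two partners.

How far have the two forming bonds come at this saddle point? At the transition state the two forming bonds stand, on average, at 24% of their change in bond order; under 40% counts as early and over 60% as late, so it is early; the per cent of the stretch measures something else, the place on the way. Along the path the bonds change in one stage.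

How long are C4-N2 and N3-C7, and what bond orders do they carry, near the close of the stretch? The point at 98% of the stretch of the path in which the bonds change has an electronic energy at B3LYP-D3(BJ)/def2-SVP in the gas phase of 38.1 kcal/mol below the complex of the two partners, with 1.53 Å for C4-N2 (bond order 0.93), 1.49 Å for N3-C7 (0.95). From the point at 98% of that stretch the energy has 7.9 kcal/mol yet to fall to the minimum at the product end of the path. For the whole step the calculation finds a reaction energy of -46.0 kcal/mol at B3LYP-D3(BJ)/def2-SVP in the gas phase, in electronic energy, between the minima at the two ends of the path.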